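`[BH3-:3][NH3+:6].CC(C)CC[C:5](C)=[O:9]`

Boron B3 in `[BH3-:3][NH3+:6]` bears three hydrogens, among them H3, and a single bond to nitrogen N6, which bears three hydrogens of its own, among them H6. As drawn, B3 carries a formal negative charge and N6 a formal positive charge, and the molecule has no other heavy atoms. In the ketone `C[C:5](=[O:9])CCC(C)C`, carbon C5 is joined by a double bond to oxygen O9, and O9 bears no hydrogen. C5 bears no hydrogen either: its two further neighbours are a methyl group and a chain of two methylene groups that ends in an isopropyl group. The step as drawn is `[BH3-:3][NH3+:6].CC(C)CC[C:5](C)=[O:9]>>[BH2:3][NH2:6].CC(C)CC[C@@H:5](C)[OH:9]`. As drawn, from left to right, this step is a transfer of two hydrogens from an amine borane to a carbonyl group.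

The two hydrogens that change places stand on neighbouring atoms of the amine borane, H3 on boron and H6 on nitrogen. The two atoms that receive them, C5 and O9, are likewise neighbours. On the boron side, B3-H3 breaks and H3-C5 forms. On the nitrogen side, H6-N6 breaks and H6-O9 forms. C5-O9 drops to a single bond. The methyl group and the chain on C5 keep all their bonds, and so do the remaining hydrogens on B3 and N6. New in the alcohol `CC(C)CC[C@@H:5](C)[OH:9]` is a hydroxyl group at O9 and a hydrogen at C5, which now bears four different groups and is drawn with one configuration. In `[BH2:3][NH2:6]`, B3 and N6 each bear two hydrogens and no formal charge.

Both barriers are electronic energies in the gas phase, counted from the complex of the two partners, on geometries from B3LYP-D3(BJ)/def2-SVP. Counted from the separated molecules this step's barrier at B3LYP-D3(BJ)/def2-SVP is 0.5 kcal/mol: the two first bind to a complex 13.3 kcal/mol below them, and it is from that complex that the climb to the saddle point starts; so the barriers here count from it. Keep basis-set superposition in mind: with a double-zeta basis, partners that sit close use each other's basis functions, so the complex and the saddle point both come out a few kcal/mol too low relative to the separated molecules. This step's barrier is 13.8 kcal/mol at B3LYP-D3(BJ)/def2-SVP and 17.6 kcal/mol at ωB97M-V/def2-TZVP: it moves by +3.8 kcal/mol. Of its class 155 steps are computed alike: for them that move has a median of +3.4 kcal/mol, and eight of ten lie between +2.4 kcal/mol and +4.3 kcal/mol: this step lies inside that span. Add the class's median to a barrier at B3LYP-D3(BJ)/def2-SVP: in eight of ten or more of these steps the sum lay within 1.0 kcal/mol of the barrier at ωB97M-V/def2-TZVP; on a next step of the class allow for as much. For this step too the sum came within the allowance: 17.2 kcal/mol, 0.4 kcal/mol from its barrier at ωB97M-V/def2-TZVP; without the median added the miss is 3.8 kcal/mol; this step is one of the 155 steps counted.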